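Two bonds have to break in `C[Si](C)(C)O[C:2]1=[CH:4][CH2:3][O:6][S@@:8](=O)[CH2:5]1>>C[Si](C)(C)O[C:2]([CH:4]=[CH2:3])=[CH2:5].O=[S:8]=[O:6]`: C5-S8 and C3-O6. The drawing shows no new link between atoms that were apart. The reactant is a six-membered ring of C2, C4, C3, O6, S8 and C5, with the trimethylsilyloxy group on C2 and a further oxygen on S8. As drawn, from left to right, this step is a retro-hetero-Diels-Alder loss of sulfur dioxide from a sultine to a diene.

O6 and S8 are bonded to one another, so the two breaking bonds start from neighbouring ring atoms. Their carbon ends, C3 and C5, are both methylene groups, and each is bonded to one carbon of the C2-C4 double bond. The remaining ring bonds are redrawn as well: C2-C4 drops to a single bond, C5-C2 rises to a double bond, C4-C3 rises to a double bond, and O6-S8 rises to a double bond. The four carbons C5, C2, C4 and C3 remain joined as the diene `[CH2:3]=[CH:4][C:2](=[CH2:5])O[Si](C)(C)C`, which keeps the trimethylsilyloxy group on C2. S8 goes off with O6 and its other oxygen as `O=S=O`.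

Energies are given in electronic energy at B3LYP-D3(BJ)/def2-SVP in the gas phase, unless something else is named, and a barrier is counted from the minimum at the reactant end of the path. Bond orders are Wiberg bond orders in the IAO basis.

The bonds to look at on the path are C5-S8 and C3-O6: at 1% of the stretch of the path in which the bonds change the electronic energy at B3LYP-D3(BJ)/def2-SVP in the gas phase is 1.4 kcal/mol above the minimum at the reactant end of the path, with C5-S8 at 1.89 Å (bond order 0.80), C3-O6 at 1.47 Å (0.89). Along the path the bonds change in one stage. At the transition state the reacting atoms form a ring of six atoms, and its shape is endo.

Where does the transition state lie? The transition state comes at 45% of the stretch of the path in which the bonds change.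

How far have the two breaking bonds come there? The two breaking bonds have made 54% of their change in bond order at the transition state, on average: by that measure (under 40% early, over 60% late) it is central; where it lies on the way, in per cent of the stretch, is another measure.

How high does the transition state stand? The calculation gives a barrier of 14.4 kcal/mol in electronic energy above the minimum at the reactant end of the path at B3LYP-D3(BJ)/def2-SVP in the gas phase. Beside it stands a barrier of 18.4 kcal/mol in electronic energy above the minimum at the reactant end of the path at ωB97M-V/def2-TZVP//B3LYP-D3(BJ)/def2-SVP in the gas phase.

Beyond the transition state, the bonds to look at are once more C5-S8 and C3-O6: at 97% of the stretch of the path in which the bonds change the electronic energy at B3LYP-D3(BJ)/def2-SVP in the gas phase is 7.5 kcal/mol above the minimum at the reactant end of the path, with C5-S8 at 2.57 Å (bond order 0.18), C3-O6 at 2.64 Å (0.05). The point at 97% of that stretch is not the path's end: its energy stands 2.5 kcal/mol above the minimum at the product end of the path. The step as a whole comes with a 5.0 kcal/mol reaction energy in electronic energy between the minima at the two ends of the path at B3LYP-D3(BJ)/def2-SVP in the gas phase.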